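Bonds to make and break in `CC(C)[C:6]1=[CH:8][CH:5]=[CH:9][C@H:1]1[B:3](C)C>>CC(C)[C:6]1=[CH:1][C@H:9]([B:3](C)C)[CH:5]=[CH:8]1`: B3-C9 forms, B3-C1 breaks. As drawn, from left to right, this step is a [1,5]-sigmatropic shift of a boryl group around a cyclopentadiene ring.

Reactant, as drawn: `C[B:3](C)[C@@H:1]1[CH:9]=[CH:5][CH:8]=[C:6]1C(C)C` is a five-membered carbon ring, and going round it the atoms run C1, C6, C8, C5, C9 and back to C1. C8-C6 and C9-C5 are the two double bonds, and C8 and C5 are joined by a single bond, so the two double bonds form one diene unit. C1 is the one saturated ring carbon: its four bonds go to C6, C9, a hydrogen and boron B3. B3 has three bonds as drawn, one to C1 and one to each of its two methyl groups. C6 carries the isopropyl group and no hydrogen. C5, C8 and C9 each carry one hydrogen. Note for later: C1 and C9 are ring neighbours, so the boron ends up on the carbon right next to the one it starts on.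

Four ring bonds change in the same step as the two at boron. C1-C6 rises to a double bond, and C5-C8 rises to a double bond. C8-C6 drops to a single bond, and C9-C5 drops to a single bond.

New in the product, `C[B:3](C)[C@@H:9]1[CH:5]=[CH:8][C:6](C(C)C)=[CH:1]1`: C9 is now the saturated ring carbon, bearing B3 and one hydrogen, and C1 is now a ring carbon with one hydrogen and a double bond to C6. The double bonds are again joined through one single bond, this time C8-C6. The isopropyl group stays on C6, and the boron-bearing carbon is no longer bonded to C6, since C1 now stands between C9 and C6.

In this class one molecule passes through the saddle point; level, geometries and harmonic frequencies: B3LYP-D3(BJ)/def2-SVP; an ideal gas, 298.15 K, 1 atm; barriers count from the reactant at its lowest located minimum. From electronic to Gibbs free energy a barrier adds three changes: zero-point energy, thermal enthalpy, and entropy times minus the temperature. The barrier goes from 3.6 kcal/mol in electronic energy to 3.9 kcal/mol in free energy: by +0.3 kcal/mol. The entropy term alone comes to +0.9 kcal/mol: a single molecule keeps its translation and nearly all its rotation on the way to the saddle point. In the 46 reactions counted for this class the median correction is +0.8 kcal/mol, four in five from +0.3 kcal/mol to +1.2 kcal/mol; here it lies at the lower end of that range. A margin of 0.5 kcal/mol around the electronic barrier plus 0.8 kcal/mol took in at least four in five of these reactions: keep it for a further reaction. Here: 3.6 kcal/mol plus 0.8 kcal/mol makes 4.4 kcal/mol, against 3.9 kcal/mol computed: 0.5 kcal/mol apart, inside the margin.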